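Two fluorine atoms sit on the carbene carbon of one partner, and a single hydrogen atom sits on the terminal alkyne carbon of the other: `[F:4][C:5][F:1].CC(C)(c1ccc(C#N)cc1)[C:3]#[CH:7]>>CC(C)(c1ccc(C#N)cc1)[C:3]1=[CH:7][C@@:5]1([F:4])[F:1]`. As drawn, from left to right, this step is an addition of a singlet carbene to an alkyne (a cyclopropene forms). In the carbene `[F:4][C:5][F:1]`, C5 bears F1 and F4 and has no third substituent. The alkyne `[CH:7]#[C:3]C(C)(C)c1ccc(C#N)cc1` has its triple bond between C3 and C7. C7 stands at the end of the chain and bears the hydrogen atom. C3 is bonded to a quaternary carbon, which in turn bears two methyl groups and a benzene ring. That ring carries a cyano group in the para position to the quaternary carbon. The two alkyne carbons thus differ in what they carry: a hydrogen atom on C7, a fully substituted carbon on C3. No atom in the structures has a formal charge. The two methyl groups, the benzene ring and the cyano group hold none of the labelled atoms. Two bonds form, C5-C7 and C5-C3, so the carbene carbon becomes bonded to both alkyne carbons. The bond C3-C7, drawn triple in the alkyne, is drawn double in the product. New in the product is a three-membered ring of C3, C5 and C7, with F1 and F4 on the saturated ring carbon C5, the hydrogen atom on C7 and the quaternary carbon on C3. Geometries from B3LYP-D3(BJ)/def2-SVP; on them electronic energies in the gas phase, barriers from the separated molecules. 8.7 kcal/mol at B3LYP/def2-SVP, 3.7 kcal/mol at B3LYP-D3(BJ)/def2-SVP: this step's barrier moves by -5.0 kcal/mol between the two. Its class, 30 steps computed alike, has a median of -4.9 kcal/mol for that change, with eight of ten from -5.3 kcal/mol to -4.3 kcal/mol: this step lies inside that span. In eight of ten or more of these steps the class's median, added to the barrier at B3LYP/def2-SVP, gave the barrier at B3LYP-D3(BJ)/def2-SVP to within 0.6 kcal/mol: on a next step of the class computed alike allow for that much. For this step the sum is 3.8 kcal/mol and the barrier at B3LYP-D3(BJ)/def2-SVP 3.7 kcal/mol: 0.1 kcal/mol apart, within the allowance; with nothing added the two barriers lie 5.0 kcal/mol apart; this step is one of the 30 steps counted.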